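In `c1ccc([C@@H:7]2C[CH:6]=[CH:9][CH:8]=[CH:3]2)cc1>>c1ccc([C:7]2=[CH:3][CH:8]=[CH:9][CH2:6]C2)cc1` one bond has to be made, H7-C6, and one has to be broken, H7-C7. As drawn, from left to right, this step is a [1,5]-sigmatropic hydrogen shift. The reactant, `[CH:9]1=[CH:6]C[C@@H:7](c2ccccc2)[CH:3]=[CH:8]1`, is a six-membered carbocycle with two ring double bonds, C3-C8 and C9-C6, joined by the single bond C8-C9. C7 is the ring carbon that bears the phenyl group. It also bears H7, which makes it a saturated carbon and, as drawn, a stereocentre. One ring neighbour of C7 is C3, an end of the diene. The other is a methylene group that carries no label. This methylene group is the sixth ring atom, and on its other side it is bonded to C6, the opposite end of the diene. C3, C8, C9 and C6 each bear one hydrogen. The atoms C7, C3, C8, C9 and C6 make up an unbranched chain of five carbons within the ring, with H7 on one terminal carbon of that chain and C6 as the other terminal carbon. H7-C7 breaks and H7-C6 forms. Four further bonds, all in the ring, change their order. C7-C3 rises to a double bond, and C8-C9 rises to a double bond. C3-C8 drops to a single bond, and C9-C6 drops to a single bond. No hydrogen other than H7 changes its carbon, and the bonds of the phenyl group and of the methylene group stand outside the list of changes. The product, `[CH:8]1=[CH:9][CH2:6]C[C:7](c2ccccc2)=[CH:3]1`, is an isomer of the reactant. Its new ring double bonds are C7-C3 and C8-C9. C7 now bears the phenyl group and no hydrogen, and C6 now bears two hydrogens, the former H7 among them, as a second methylene group beside the first.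

In this class one molecule passes through the saddle point; level, geometries and harmonic frequencies: B3LYP-D3(BJ)/def2-SVP; an ideal gas, 298.15 K, 1 atm; barriers count from the reactant at its lowest located minimum. From electronic to Gibbs free energy a barrier adds three changes: zero-point energy, thermal enthalpy, and entropy times minus the temperature. In electronic energy 38.6 kcal/mol, in free energy 35.7 kcal/mol: this reaction's correction comes to -2.9 kcal/mol. 610 reactions of the class are counted: their median correction is -1.9 kcal/mol, and four of five run from -2.9 kcal/mol to -1.1 kcal/mol; here it lies at the lower end of that range. A margin of 1.0 kcal/mol around the electronic barrier less 1.9 kcal/mol took in at least four in five of these reactions: keep it for a further reaction. Here: 38.6 kcal/mol less 1.9 kcal/mol leaves 36.7 kcal/mol, against 35.7 kcal/mol computed: 1.0 kcal/mol apart, inside the margin.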